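Which number do I quote as the barrier of this step, when one saddle point seems to carry several?

Let us start with the drawing, and leave the numbers for a moment: `C[B:5](C)[C@H:4]1[CH:2]=[CH:1][CH:3]=[C:6]1c1ccccc1F>>C[B:5](C)[C@@:6]1(c2ccccc2F)[CH:4]=[CH:2][CH:1]=[CH:3]1`. On the left, the boron atom B5 carries two methyl groups and is bonded to C4, a ring carbon that also bears a hydrogen. The neighbouring ring carbon C6 bears a phenyl ring with a fluorine on the carbon next to its point of attachment. The ring as drawn has five carbon atoms. On the right, C6 carries both the boron and the fluorophenyl ring, and C4 keeps its hydrogen.

As drawn, from left to right, this step is a [1,5]-sigmatropic shift of a boryl group around a cyclopentadiene ring.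

Now read the bonds. B5-C6 forms and B5-C4 breaks. In the ring, C4-C2 and C3-C1 each rise to a double bond, while C6-C3 and C1-C2 each drop to a single bond.

That gives us a single saddle point to think about, and your question splits into smaller ones. How high is the climb to it? From which minimum is the climb counted? What becomes of the number when the geometries stay and the level of theory changes? And what happens when the medium changes?

We need a convention to begin with. Here is ours: unless something else is named, an energy here is an electronic energy at ωB97M-V/def2-TZVP on geometries from B3LYP-D3(BJ)/def2-SVP in the gas phase, and a barrier is counted from the reactant at its lowest located minimum. On that footing, the calculation gives a barrier in electronic energy above the reactant at its lowest located minimum at ωB97M-V/def2-TZVP//B3LYP-D3(BJ)/def2-SVP in the gas phase that comes to 7.5 kcal/mol.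

Take the starting point next. The minimum at the reactant end of the path is a starting point of its own. Counted from there, the step has a barrier in electronic energy above the minimum at the reactant end of the path at ωB97M-V/def2-TZVP//B3LYP-D3(BJ)/def2-SVP in the gas phase that comes to 6.5 kcal/mol.

Now for the level of theory, with the structures left untouched. On the geometries optimised at B3LYP-D3(BJ)/def2-SVP, the saddle point's and those of the minima on both sides, the barrier in electronic energy above the reactant at its lowest located minimum in the gas phase comes to 10.1 kcal/mol at B3LYP-D3(BJ)/def2-SVP, 10.3 kcal/mol at B3LYP-D3(BJ)/def2-TZVP, 7.6 kcal/mol at M06-2X/6-311+G(d,p), 8.4 kcal/mol at ωB97X-D/6-311+G(d,p) and 7.5 kcal/mol at ωB97M-V/def2-TZVP.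

Each of the other levels can also be held against the one that produced the geometries. The first comparison concerns the same functional with another basis set: set against B3LYP-D3(BJ)/def2-SVP, B3LYP-D3(BJ)/def2-TZVP//B3LYP-D3(BJ)/def2-SVP moves the barrier, counted from the reactant at its lowest located minimum, by 0.2 kcal/mol, which counts as about the same, both in electronic energy in the gas phase. The second brings in another functional: set against B3LYP-D3(BJ)/def2-SVP, M06-2X/6-311+G(d,p)//B3LYP-D3(BJ)/def2-SVP lowers the barrier, counted from the reactant at its lowest located minimum, by 2.5 kcal/mol, both in electronic energy in the gas phase. The third brings in one more: set against B3LYP-D3(BJ)/def2-SVP, ωB97X-D/6-311+G(d,p)//B3LYP-D3(BJ)/def2-SVP lowers the barrier, counted from the reactant at its lowest located minimum, by 1.7 kcal/mol, both in electronic energy in the gas phase.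

Last comes the surrounding medium, with two continuum models for each of two solvents. For the first solvent, going from the gas phase to a conductor-like polarizable continuum model of acetonitrile at B3LYP-D3(BJ)/def2-SVP, in electronic energy, moves the barrier, counted from the reactant at its lowest located minimum, by 0.2 kcal/mol, which counts as about the same, and going from the gas phase to the SMD (solvation model based on density) continuum model of acetonitrile at B3LYP-D3(BJ)/def2-SVP, in electronic energy, moves the barrier, counted from the reactant at its lowest located minimum, by 0.0 kcal/mol, which counts as about the same. For the second solvent, going from the gas phase to a conductor-like polarizable continuum model of toluene at B3LYP-D3(BJ)/def2-SVP, in electronic energy, moves the barrier, counted from the reactant at its lowest located minimum, by 0.1 kcal/mol, which counts as about the same, and going from the gas phase to the SMD (solvation model based on density) continuum model of toluene at B3LYP-D3(BJ)/def2-SVP, in electronic energy, moves the barrier, counted from the reactant at its lowest located minimum, by 0.2 kcal/mol, which counts as about the same.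

Where, then, does the step lead? The step has a reaction energy in electronic energy between the minima at the two ends of the path at ωB97M-V/def2-TZVP//B3LYP-D3(BJ)/def2-SVP in the gas phase that comes to 3.7 kcal/mol. It also has a reaction energy in electronic energy between the minima at the two ends of the path at B3LYP-D3(BJ)/def2-SVP in the gas phase that comes to 5.6 kcal/mol.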